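`C/[CH:7]=[CH:8]/[CH:6]=[CH:4]/Cl.N#C[C:1]#[CH:2]`

Take first what sits on the reacting atoms, the one thing that needs no calculation. In every member cyanoacetylene, `[CH:2]#[C:1]C#N`, meets a diene whose two ends are C4 and C7. C7 bears a methyl group throughout, C1 bears the cyano group of the dienophile, and C2 carries only hydrogen. The group on C4 is what varies, and it stands directly on a reacting atom. The dienes are `C/[CH:7]=[CH:8]/[CH:6]=[CH:4]/Cl`, `C/[CH:7]=[CH:8]/[CH:6]=[CH:4]/OC`, `C/[CH:7]=[CH:8]/[CH:6]=[CH:4]/OC(C)=O` and `C/[CH:7]=[CH:8]/[CH:6]=[CH:4]/C#N`, which give the chloro, methoxy, acetoxy and cyano members. The methoxy and acetoxy members join C4 to an oxygen atom, the chloro member to a chlorine atom, and the cyano member to a carbon atom. What must change is common to all four: C7-C2 and C4-C1 form, C8-C6 rises to a double bond, C1-C2 drops from a triple to a double bond, and C7-C8 and C6-C4 drop to a single bond. The reacting atoms form a ring of six atoms at the transition state. For the chloro member the labelled reaction is `C/[CH:7]=[CH:8]/[CH:6]=[CH:4]/Cl.N#C[C:1]#[CH:2]>>C[C@@H:7]1[CH:8]=[CH:6][C@H:4](Cl)[C:1](C#N)=[CH:2]1`.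

What might one conclude from the drawings alone? The forecaster reasoned that the dienophile would be electron-poor, so that the barrier should fall as the diene became richer in electrons. It thought that the methoxy group would be the best donor of the four and would give the lowest barrier. The forecaster argued that the acyl part of the acetoxy group would pull on the oxygen lone pair, and that this member would sit above methoxy. The forecaster judged that chlorine would donate only weakly and that the chloro member would come above acetoxy. The forecaster expected that the cyano member would have the highest barrier with its acceptor group.

How high are the barriers? Unless something else is named, an energy here is an electronic energy at ωB97M-V/def2-TZVP on geometries from B3LYP-D3(BJ)/def2-SVP in the gas phase, and a barrier is counted from the separated molecules. The blind forecast that the barriers would rise in the order the methoxy member, the acetoxy member, the chloro member and the cyano member does not hold: in rising order of the barrier in electronic energy above the separated molecules at ωB97M-V/def2-TZVP//B3LYP-D3(BJ)/def2-SVP in the gas phase: the acetoxy member, 15.5 kcal/mol; the methoxy member, 16.7 kcal/mol; the chloro member, 20.3 kcal/mol; the cyano member, 23.1 kcal/mol. Across the four members the calculation gives a range of 7.6 kcal/mol between the lowest and the highest value of the barrier in electronic energy above the separated molecules at ωB97M-V/def2-TZVP//B3LYP-D3(BJ)/def2-SVP in the gas phase in the series.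

A sceptic asks next what else moves from member to member, one quantity at a time. Now the reaction energies. In rising order of the reaction energy in electronic energy between the separate, relaxed molecules of the two sides at ωB97M-V/def2-TZVP//B3LYP-D3(BJ)/def2-SVP in the gas phase: the acetoxy member, -65.2 kcal/mol, and the chloro member, -64.7 kcal/mol, about the same; the methoxy member, -61.5 kcal/mol; the cyano member, -58.5 kcal/mol. Does the reaction energy go along with the barrier here? Among the four members, in four of the five pairs that differ in both, the lower barrier in electronic energy above the separated molecules at ωB97M-V/def2-TZVP//B3LYP-D3(BJ)/def2-SVP in the gas phase goes with the lower reaction energy between the separate, relaxed molecules of the two sides, in the other one with the higher; in one further pair the barrier differs though the reaction energy does not.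

Attention turns to the saddle point. By bond order is meant the Wiberg bond order in the IAO basis, by charge the IAO charge, at B3LYP-D3(BJ)/def2-SVP. The transition state is early in all four members. How far apart are the reacting ends in each case? The optimised structures have C7-C2 at 2.08 Å and C4-C1 at 2.58 Å at the transition state of the chloro member, next to C7-C2 at 2.05 Å and C4-C1 at 2.64 Å at the transition state of the methoxy member. Beside these stand C7-C2 at 2.08 Å and C4-C1 at 2.60 Å at the transition state of the acetoxy member and C7-C2 at 2.08 Å and C4-C1 at 2.56 Å at the transition state of the cyano member.

What, then, does the atom carrying the varied group look like at that point? In rising order of the charge on C4 at the transition state: the cyano member, -0.16 e; the chloro member, -0.13 e; the acetoxy member, 0.09 e; the methoxy member, 0.12 e. Does the charge on C4 at the transition state go along with the barrier? Among the four members, in five of the six pairs that differ in both, the lower barrier in electronic energy above the separated molecules at ωB97M-V/def2-TZVP//B3LYP-D3(BJ)/def2-SVP in the gas phase goes with the more positive charge on C4 at the transition state, in the other one with the more negative.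

C1 is the other end of that forming bond. The computed structures have C1 with a charge of -0.09 e at the transition state of the chloro member and C1 with a charge of -0.13 e at the transition state of the methoxy member. Beside these stand C1 with a charge of -0.11 e at the transition state of the acetoxy member and C1 with a charge of -0.07 e at the transition state of the cyano member. Does the charge on C1 go along with the barrier? Among the four members, in every pair that differs in both, the lower barrier in electronic energy above the separated molecules at ωB97M-V/def2-TZVP//B3LYP-D3(BJ)/def2-SVP in the gas phase goes with the more negative charge on C1 at the transition state; in three further pairs the barrier differs though that charge does not.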